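`COc1ccc(C[CH2:7][C:8](=O)[CH:2]=[N+:9]=[N-:4])cc1`

C7-C2 is the bond to form. C7-C8 and C2-N9 are the bonds to break, in this reaction as drawn: `COc1ccc(C[CH2:7][C:8](=O)[CH:2]=[N+:9]=[N-:4])cc1>>COc1ccc(C[CH2:7][CH:2]=[C:8]=O)cc1.[N:9]#[N:4]`. As drawn, from left to right, this step is a Wolff rearrangement.

The starting molecule, `COc1ccc(C[CH2:7][C:8](=O)[CH:2]=[N+:9]=[N-:4])cc1`, is a chain with a para-methoxyphenyl ring at one end and a diazo group at the other. Reading along the chain from the ring, there is a benzylic methylene carbon, then C7, a second methylene carbon, then C8, the carbonyl carbon, then C2, which carries one hydrogen and the diazo group. The atoms C2, N9 and N4 stand in a row, with double bonds drawn between them. N9 bears the formal positive charge and N4 the formal negative charge, and the molecule as a whole is neutral. C8 has three neighbours: C7, C2 and its oxygen, to which it is doubly bonded. That carbon-oxygen double bond is drawn the same on both sides of the reaction, and so are the ring, its methoxy group and the benzylic carbon.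

Now the changes at the reacting atoms. C7-C8 breaks, and C7-C2 forms. C2-N9 breaks, and N9 and N4 leave as `[N:9]#[N:4]`, in which N9-N4 rises to a triple bond. C8-C2 rises to a double bond. The organic product, `COc1ccc(C[CH2:7][CH:2]=[C:8]=O)cc1`, is a ketene: C2 now bears C7, its hydrogen and the double bond to C8, while C8 bears the double bonds to C2 and to oxygen and has no third neighbour. Neither product carries a formal charge.

In this class one molecule passes through the saddle point; level, geometries and harmonic frequencies: B3LYP-D3(BJ)/def2-SVP; an ideal gas, 298.15 K, 1 atm; barriers count from the reactant at its lowest located minimum. A Gibbs free energy of activation adds to the electronic barrier the changes in zero-point energy, thermal enthalpy and, times minus the temperature, entropy. The barrier goes from 44.1 kcal/mol in electronic energy to 39.0 kcal/mol in free energy: by -5.1 kcal/mol. The entropy term alone comes to -2.1 kcal/mol: a single molecule keeps its translation and nearly all its rotation on the way to the saddle point. Four in five of 104 counted reactions of the class show a correction from -5.6 kcal/mol to -3.6 kcal/mol, median -4.9 kcal/mol; here it lies inside that range. Among these reactions a correction of -4.9 kcal/mol brought the electronic barrier to the one in free energy, within a margin of 1.3 kcal/mol, in at least four cases in five. For this reaction the median correction gives 39.2 kcal/mol, the computed barrier 39.0 kcal/mol: a gap of 0.2 kcal/mol, inside the margin. On the same geometries the more reliable ωB97M-V/def2-TZVP gives this step an electronic barrier of 34.2 kcal/mol.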